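Notes to self: one step, three levels, keep the numbers straight.

Start with the drawing: `CCCC(C)(C)[C:4]#[CH:1].C[S:5][OH:3]>>CCCC(C)(C)[C:4](=[CH2:1])[S@:5](C)=[O:3]`. On the left, C1 is the terminal alkyne carbon and carries its own hydrogen. C4 is the internal alkyne carbon, bonded to a quaternary carbon that bears two methyl groups and a propyl chain. In the partner, S5 carries a methyl group and O3, and O3 carries H3. On the right, C4 bears S5, C1 is a methylene end that has taken up H3, and S5 keeps its methyl group and has a double bond to O3. So C1-H3 and C4-S5 form and O3-H3 breaks, while C1-C4 is a triple bond on the left and a double bond on the right.

As drawn, from left to right, this step is a syn addition of a sulfenic acid to an alkyne over five centres, giving the vinyl sulfoxide.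

The saddle point and the minima on both sides were optimised at B3LYP-D3(BJ)/def2-SVP, and every other level here is a single point on those geometries. How high is the barrier at the level of the optimisation? What do the two single-point levels give? And where does the reaction energy land at each?

One convention for these notes: what follows is electronic energy at B3LYP-D3(BJ)/def2-SVP in the gas phase wherever nothing else is named, with each barrier counted from the separated molecules. The optimised structures give a barrier of 6.2 kcal/mol in electronic energy above the separated molecules at B3LYP-D3(BJ)/def2-SVP in the gas phase. The first single-point level brings a barrier of 13.3 kcal/mol in electronic energy above the separated molecules at M06-2X/def2-TZVP//B3LYP-D3(BJ)/def2-SVP in the gas phase. The next single-point level brings a barrier of 12.7 kcal/mol in electronic energy above the separated molecules at ωB97M-V/def2-TZVP//B3LYP-D3(BJ)/def2-SVP in the gas phase.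

Now the whole step, with the two sides set against each other. The optimised structures give a reaction energy in electronic energy between the separate, relaxed molecules of the two sides at B3LYP-D3(BJ)/def2-SVP in the gas phase that comes to -25.1 kcal/mol. The first single-point level brings a reaction energy in electronic energy between the separate, relaxed molecules of the two sides at M06-2X/def2-TZVP//B3LYP-D3(BJ)/def2-SVP in the gas phase that comes to -25.8 kcal/mol. The next one brings a reaction energy in electronic energy between the separate, relaxed molecules of the two sides at ωB97M-V/def2-TZVP//B3LYP-D3(BJ)/def2-SVP in the gas phase that comes to -28.6 kcal/mol.

Then the barrier shifts, taken in the same sequence. How far does each single-point level sit from the level of the optimisation? In electronic energy in the gas phase, the change from B3LYP-D3(BJ)/def2-SVP to M06-2X/def2-TZVP//B3LYP-D3(BJ)/def2-SVP raises the barrier, counted from the separated molecules, by 7.1 kcal/mol. For the other single-point level, in electronic energy in the gas phase, the change from B3LYP-D3(BJ)/def2-SVP to ωB97M-V/def2-TZVP//B3LYP-D3(BJ)/def2-SVP raises the barrier, counted from the separated molecules, by 6.5 kcal/mol.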